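Which way round does `C=COC` add to `O=Cc1ccc(C#[N+][S-])cc1`, and how high is the barrier each way?

Start with what is drawn. In `O=Cc1ccc([C:5]#[N+:1][S-:6])cc1` the chain runs C5, N1, S6. C5 bears an aryl ring with a formyl group on the opposite side of that ring, N1 carries the formal plus charge, and S6 is a bare terminus with the formal minus charge. In `CO[CH:2]=[CH2:9]` C2 bears the methoxy group and C9 is a plain methylene end.

Two ends meet two ends, so two products can form. On the substituted carbon at carbon path, C5-C2 and S6-C9 form, giving `CO[C@@H:2]1[CH2:9][S:6][N:1]=[C:5]1c1ccc(C=O)cc1`. On the substituted carbon at sulfur path, C5-C9 and S6-C2 form, giving `CO[C@H:2]1[CH2:9][C:5](c2ccc(C=O)cc2)=[N:1][S:6]1`. Each product holds a five-membered ring. In both, C2-C9 drops to a single bond, and C5-N1, drawn triple in the reactant, is drawn double in the product.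

From the structures one would expect the oxygen lone pair to push electron density onto C9. The forecaster reasoned that C9 would then be the nucleophilic end of the alkene. It reasoned that the formyl-bearing aryl ring would leave the chain relatively electron-poor. The forecaster argued that the main interaction would run from the filled orbital of the alkene into the empty orbital of the chain. That empty orbital was expected to be larger at C5 than at S6, which would bring C9 onto C5 and C2 onto S6. The forecaster reasoned as well that C2 bonding to C5 would put the methoxy group and the aryl ring on adjacent ring atoms, and it judged that a drawback. The forecaster expected that the substituted carbon at sulfur path would have the lower barrier and guessed the size of the gap as well.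

Unless something else is named, an energy here is an electronic energy at ωB97M-V/def2-TZVP on geometries from B3LYP-D3(BJ)/def2-SVP in the gas phase, and a barrier is counted from the separated molecules. As to the order of the two barriers, the blind forecast that the substituted carbon at sulfur path would have the lower barrier holds: the barrier in electronic energy above the separated molecules at ωB97M-V/def2-TZVP//B3LYP-D3(BJ)/def2-SVP in the gas phase on the substituted carbon at sulfur path, 8.6 kcal/mol, is lower than that on the substituted carbon at carbon path, 12.5 kcal/mol. The blind forecast of 3.5 kcal/mol for the gap by which the substituted carbon at sulfur path would lie below the other, both barriers taken in electronic energy above the separated molecules at ωB97M-V/def2-TZVP//B3LYP-D3(BJ)/def2-SVP in the gas phase, came out 0.4 kcal/mol too small, which counts as a hit.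

Stated as a single difference, the barrier in electronic energy above the separated molecules at ωB97M-V/def2-TZVP//B3LYP-D3(BJ)/def2-SVP in the gas phase of the substituted carbon at sulfur path lies 3.9 kcal/mol below that of the substituted carbon at carbon path. The substituted carbon at sulfur path is favoured over the substituted carbon at carbon path, of the paths computed. A second pair of barriers stands beside these: the barrier in electronic energy above the separated molecules at B3LYP-D3(BJ)/def2-SVP in the gas phase on the substituted carbon at sulfur path, 3.3 kcal/mol, is lower than that on the substituted carbon at carbon path, 7.6 kcal/mol.

Now to the transition states themselves. By bond order is meant the Wiberg bond order in the IAO basis, by charge the IAO charge, at B3LYP-D3(BJ)/def2-SVP. The transition state is early in both paths. For the two forming bonds the calculation has 2.20 Å for C5-C2 and 2.66 Å for S6-C9 at the transition state of the substituted carbon at carbon path. Its rival has 2.24 Å for C5-C9 and 3.03 Å for S6-C2 at the transition state of the substituted carbon at sulfur path.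

Past the saddle points lie the products, and here the reaction energy in electronic energy between the separate, relaxed molecules of the two sides at ωB97M-V/def2-TZVP//B3LYP-D3(BJ)/def2-SVP in the gas phase on the substituted carbon at sulfur path, -51.8 kcal/mol, is lower than that on the substituted carbon at carbon path, -48.8 kcal/mol.

Back at the transition states, the aryl-bearing carbon appears as C5 with a charge of 0.09 e at the transition state of the substituted carbon at carbon path, beside C5 with a charge of 0.11 e at the transition state of the substituted carbon at sulfur path. Look at the vinyl carbons next, with C2 with a charge of 0.04 e at the transition state of the substituted carbon at carbon path and C9 with a charge of -0.34 e. Beside them stand C9 with a charge of -0.37 e at the transition state of the substituted carbon at sulfur path and C2 with a charge of 0.10 e. On the terminal sulfur, the charge on S6 at the transition state of the substituted carbon at sulfur path, -0.04 e, is more negative than that at the transition state of the substituted carbon at carbon path, 0.07 e.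

Does the charge on S6 at the transition state go along with the barrier here?

In this pair the lower barrier in electronic energy above the separated molecules at ωB97M-V/def2-TZVP//B3LYP-D3(BJ)/def2-SVP in the gas phase goes with the more negative charge on S6 at the transition state.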